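At the reactant end of the path, before any bond has started to change, two separate molecules are present. The step as drawn is `C[C:2](C)=[S+:5][O-:4].O=C/[CH:8]=[CH:7]/c1ccco1>>C[C:2]1(C)[S:5][O:4][C@H:7](c2ccco2)[C@H:8]1C=O`. As drawn, from left to right, this step is a 1,3-dipolar cycloaddition of a sulfine (a thiocarbonyl oxide) to an alkene.

The sulfine is `C[C:2](C)=[S+:5][O-:4]`. Its three reacting atoms form the chain C2, S5, O4. C2 is joined to S5 by a double bond, and its two remaining substituents are methyl groups. S5 bears a formal positive charge and O4 a formal negative charge. The bond S5-O4 is drawn as a single bond, and O4 is terminal, bonded to S5 alone. The alkene is `O=C/[CH:8]=[CH:7]/c1ccco1`. Its two reacting atoms are C8 and C7, joined by a double bond drawn trans, and each of them carries one hydrogen. C8 carries an aldehyde group. C7 carries a furan ring, attached through the ring carbon next to the furan oxygen. The carbon-carbon double bond thus stands directly between the aldehyde group and the furan ring.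

The product is `C[C:2]1(C)[S:5][O:4][C@H:7](c2ccco2)[C@H:8]1C=O`. Two bonds form in this step. The new bond C2-C8 joins the sulfine carbon to the alkene carbon that bears the aldehyde group. The new bond O4-C7 joins the terminal oxygen to the alkene carbon that bears the furan ring. No atom leaves and no hydrogen moves. C2-S5 drops to a single bond, and C8-C7 drops to a single bond. S5-O4 is drawn single on both sides of the arrow, while the formal charges on S5 and O4 are absent from the product. Going from C2 through S5, O4, C7 and C8 leads back to C2, and this closed path is the ring of the product. In the product C2 has four neighbours: its two methyl groups, S5 and C8. C7 is bonded to the furan ring, a hydrogen, O4 and C8. C8 is bonded to the aldehyde group, a hydrogen, C7 and C2. Both C7 and C8 are drawn as stereocentres. The transition state is endo, with the aldehyde's carbonyl group s-trans to the reacting double bond beside it, and at the saddle point the reacting atoms form a ring of five atoms.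

Energies are electronic, at B3LYP-D3(BJ)/def2-SVP in the gas phase, counted from the complex of the two partners; how far a bond has come means the share made of its change in Wiberg bond order between the path's two ends. The barrier comes to 19.8 kcal/mol, the reaction energy to -14.9 kcal/mol. At the saddle point C2-C8 measures 2.18 Å (bond order 0.41) and O4-C7 measures 2.06 Å (bond order 0.37). On the mean the two forming bonds have come 41% of their way at the saddle point; the 299 steps of its class computed alike show a median of 37%, eight of ten between 33% and 39%: this step lies over the upper end of that span. Up to a reaction energy of -30.6 kcal/mol, their median, these steps make up the more downhill half, with saddle points at a median of 36%; the other half at 38%: in this class the bonds have come less far at the saddle points of the more downhill steps; this step is of the less downhill half. Three classes, computed alike and ordered by their median reaction energies, each with that median and, behind it, the median of how far the bonds have come at its saddle points: 1,461 steps of the kind a 1,3-dipolar cycloaddition of a nitrile oxide to an alkene: -34.6 kcal/mol, 26%; this step's own class, 299 steps: -30.6 kcal/mol, 37%; 90 steps of the kind a retro-Diels-Alder loss of an alkyne from a 7-oxanorbornadiene to a furan: +11.2 kcal/mol, 60%. Oxidised sulfur needs a larger basis than def2-SVP. On the same geometries the more reliable ωB97M-V/def2-TZVP gives this step a barrier of 27.0 kcal/mol. At ωB97M-V/def2-TZVP the median reaction energy for this step's class would be about -27 kcal/mol in place of -30.6 kcal/mol. At ωB97M-V/def2-TZVP the median reaction energy for the 1,3-dipolar cycloaddition of a nitrile oxide to an alkene would be about -45 kcal/mol in place of -34.6 kcal/mol.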